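The reactant `[H]/N=[C:1](\[NH2:5])[CH:3](C)C[C:4](O)=[O:8]` is a short chain. C3 is a carbon that bears a methyl group and is bonded to the amidine carbon C1. C1 carries two nitrogens, an imine nitrogen and the amino nitrogen N5, and H5 sits on N5. On its other side C3 is joined to a methylene group, and that methylene leads on to the carboxyl carbon C4, which bears a hydroxyl group and the carbonyl oxygen O8.

What has to happen can be read from the products `C[CH:3]1C[C:4]1(O)[OH:8]` and `N=[C:1]=[NH:5]`. C3-C4 forms, so C3, the methylene carbon and C4 end as a ring of three carbons. C3-C1 breaks, which sets the amidine carbon free with its two nitrogens. N5-H5 breaks and O8-H5 forms, so C4 ends with two hydroxyl groups. C4-O8 drops to a single bond and C1-N5 rises to a double bond.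

What would one expect from the structures alone? The forecaster reasoned that C4 could accept the electrons left on C3 only once O8 had taken up the proton. It therefore expected O8-H5 to change before C3-C4, and it expected the hydrogen shift to be over when the carbon atoms rearrange. The forecaster pictured a path in two stages across one saddle point. The forecaster judged the product side to be poor in energy, so the transition state should be late. The barrier was expected to be high, because the forecaster thought that bond breaking, the closing of the small ring and a poorly stabilised carbon would all come at the same point.

Before any number, two conventions: unless something else is named, an energy here is an electronic energy at B3LYP-D3(BJ)/def2-SVP in the gas phase, and a barrier is counted from the minimum at the reactant end of the path; and the bond orders are of Wiberg's kind, in the IAO basis.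

Where do the atoms stand at the start of the stretch in which the bonds change? The thing to look at is the gap between C3 and C4 and the place of H5 between N5 and O8: 2% into the stretch of the path in which the bonds change, the electronic energy at B3LYP-D3(BJ)/def2-SVP in the gas phase stands at 38.5 kcal/mol above the minimum at the reactant end of the path; C3-C4 is 2.29 Å long (bond order 0.05), O8-H5 is 1.74 Å long (0.07), C3-C1 is 1.87 Å long (0.84), N5-H5 is 1.01 Å long (0.84).

How high is the top? At the saddle point the reacting atoms form a ring of six atoms, and the calculation finds a barrier of 92.7 kcal/mol in electronic energy above the minimum at the reactant end of the path at B3LYP-D3(BJ)/def2-SVP in the gas phase. On the same geometry the second method yields a barrier of 98.3 kcal/mol in electronic energy above the minimum at the reactant end of the path at ωB97M-V/def2-TZVP//B3LYP-D3(BJ)/def2-SVP in the gas phase. On the height, the blind forecast of 58.0 kcal/mol for the barrier in electronic energy above the minimum at the reactant end of the path at B3LYP-D3(BJ)/def2-SVP in the gas phase was 34.7 kcal/mol too low.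

Where on the path does this top lie? The transition state lies at 48% of the stretch of the path in which the bonds change. The blind forecast that the transition state would be late does not hold: judged by how far the bond changes have come, the transition state is central.

Do the hydrogen and the carbon atoms move in turn? In the computed bond orders, along the path N5-H5 and C3-C4 change together. As to the sequence at O8 and C4, the blind forecast that O8-H5 would change before C3-C4 along the path stays open: the calculation does not settle it. Regarding the number of stages, the forecast that the path would run in two stages does not hold: the path has a single stage.

What remains at the product end? Here the small ring and the second hydroxyl group are the places to inspect, along with the distance from C3 to the departing C1: 99% into the stretch of the path in which the bonds change, the electronic energy at B3LYP-D3(BJ)/def2-SVP in the gas phase stands at 63.4 kcal/mol above the minimum at the reactant end of the path; C3-C4 is 1.54 Å long (bond order 0.91), O8-H5 is 0.98 Å long (0.75), C3-C1 is 2.95 Å long (0.01), N5-H5 is 1.72 Å long (0.12).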